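Start with what hangs on the reacting atoms in `CC[C:7](/[CH:1]=[N:2]/C(OC)OC)=[N+:9]=[N-:4]>>CC[c:7]1[cH:1][n:2](C(OC)OC)[n:4][n:9]1`. The diazo carbon C7 carries an ethyl group, and the imine carbon C1 carries a single hydrogen. The imine nitrogen N2 carries a dimethoxymethyl group. N4 is the end nitrogen of the diazo group, and N9 links it to C7. N2-N4 is the one bond that forms, and no bond breaks as drawn. The product is a five-membered ring that still carries the ethyl and dimethoxymethyl groups. The step drawn here, read from left to right, is a ring closure of an alpha-diazoimine to a 1,2,3-triazole.

The forecaster reasoned that a turn about the C1-C7 bond and a bend of the diazo unit would bring N2 and N4 within reach. The forecaster judged that the ethyl and dimethoxymethyl groups would help the closure. The forecaster expected the cost of the climb to come from bending the diazo unit and from lost delocalization in the open form. The forecaster expected a strongly exothermic step because a high-energy diazo group would give way to a triazole ring.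

What follows is electronic energy at ωB97M-V/def2-TZVP on geometries from B3LYP-D3(BJ)/def2-SVP in the gas phase, with each barrier counted from the reactant at its lowest located minimum, wherever nothing else is named. The closure faces a barrier that comes to 9.6 kcal/mol in electronic energy above the reactant at its lowest located minimum at ωB97M-V/def2-TZVP//B3LYP-D3(BJ)/def2-SVP in the gas phase. The blind forecast of 12.0 kcal/mol for the barrier in electronic energy above the reactant at its lowest located minimum at ωB97M-V/def2-TZVP//B3LYP-D3(BJ)/def2-SVP in the gas phase proved 2.4 kcal/mol too high.

A chemist planning a reaction may want another kind of energy for that same saddle point. Zero-point energy comes in with a barrier that comes to 9.2 kcal/mol in electronic energy with zero-point energy above the reactant at its lowest located minimum at ωB97M-V/def2-TZVP//B3LYP-D3(BJ)/def2-SVP in the gas phase. Enthalpy is next, with a barrier that comes to 8.7 kcal/mol in enthalpy above the reactant at its lowest located minimum at ωB97M-V/def2-TZVP//B3LYP-D3(BJ)/def2-SVP in the gas phase. Harmonic vibrations give a barrier that comes to 9.5 kcal/mol in free energy (harmonic, 1 atm) above the reactant at its lowest located minimum at ωB97M-V/def2-TZVP//B3LYP-D3(BJ)/def2-SVP in the gas phase.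

The treatment of low modes after Grimme gives each vibration an entropy between that of a harmonic oscillator and that of a free rotor, closer to the rotor the softer the vibration, and it leaves zero-point energy and enthalpy harmonic. That treatment gives a barrier that comes to 9.6 kcal/mol in free energy (low modes after Grimme, 1 atm) above the reactant at its lowest located minimum at ωB97M-V/def2-TZVP//B3LYP-D3(BJ)/def2-SVP in the gas phase.

The standard state is the remaining choice. The harmonic route then gives a barrier that comes to 9.5 kcal/mol in free energy (harmonic, 1 M) above the reactant at its lowest located minimum at ωB97M-V/def2-TZVP//B3LYP-D3(BJ)/def2-SVP in the gas phase. The low-mode route gives a barrier that comes to 9.6 kcal/mol in free energy (low modes after Grimme, 1 M) above the reactant at its lowest located minimum at ωB97M-V/def2-TZVP//B3LYP-D3(BJ)/def2-SVP in the gas phase.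

The method can be changed too. Level after level on the same structures (the saddle point and the minima on both sides, from B3LYP-D3(BJ)/def2-SVP), the barrier in electronic energy above the reactant at its lowest located minimum in the gas phase reads 8.7 kcal/mol at B3LYP-D3(BJ)/def2-SVP, 7.9 kcal/mol at B3LYP-D3(BJ)/6-31G(d), 9.7 kcal/mol at B3LYP-D3(BJ)/def2-TZVP, 10.5 kcal/mol at ωB97X-D/def2-TZVP and 9.6 kcal/mol at ωB97M-V/def2-TZVP. Taking the geometry's own level as the reference, in electronic energy in the gas phase, the change from B3LYP-D3(BJ)/def2-SVP to B3LYP-D3(BJ)/6-31G(d)//B3LYP-D3(BJ)/def2-SVP moves the barrier, counted from the reactant at its lowest located minimum, by 0.8 kcal/mol: the two values count as about the same. On the same reference, in electronic energy in the gas phase, the change from B3LYP-D3(BJ)/def2-SVP to B3LYP-D3(BJ)/def2-TZVP//B3LYP-D3(BJ)/def2-SVP moves the barrier, counted from the reactant at its lowest located minimum, by 1.0 kcal/mol: the two values count as about the same. With a change of functional as well, in electronic energy in the gas phase, the change from B3LYP-D3(BJ)/def2-SVP to ωB97X-D/def2-TZVP//B3LYP-D3(BJ)/def2-SVP raises the barrier, counted from the reactant at its lowest located minimum, by 1.8 kcal/mol.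

That leaves the triazole at the end of the path. The step delivers a reaction energy that comes to -25.9 kcal/mol in electronic energy between the reactant and the product, each at its lowest located minimum at ωB97M-V/def2-TZVP//B3LYP-D3(BJ)/def2-SVP in the gas phase. The blind forecast of -30.0 kcal/mol for the reaction energy in electronic energy between the reactant and the product, each at its lowest located minimum at ωB97M-V/def2-TZVP//B3LYP-D3(BJ)/def2-SVP in the gas phase proved 4.1 kcal/mol too low. The path shows a reaction energy that comes to -25.5 kcal/mol in electronic energy between the minima at the two ends of the path at ωB97M-V/def2-TZVP//B3LYP-D3(BJ)/def2-SVP in the gas phase. The calculation also has a reaction energy that comes to -20.8 kcal/mol in electronic energy between the minima at the two ends of the path at B3LYP-D3(BJ)/def2-SVP in the gas phase.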